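On seeing the two structures, the forecaster thought of a cycloaddition in which a linear three-atom unit adds across a carbon-carbon double bond. The drawn structures set the frame. Partner A is `[N-:3]=[N+:2]=[O:1]`, which bears O1, N2 and N3, and partner B is `CC(=O)O[C:7]1=[CH:5]CCC1`, which bears C5 and C7. In the product `CC(=O)O[C@:7]12CCC[C@H:5]1[N:3]=[N:2][O:1]2` a new five-membered ring is fused to the cyclopentane ring. Two bonds form, O1-C7 and N3-C5. C7 carries the acetoxy group, and C5 carries a hydrogen.

The forecaster reasoned that partner A is a reluctant reaction partner. It argued that its strong, short bonds and the loss of linearity would make ring closure costly. The forecaster judged partner B to be the nucleophile of the pair, and it reasoned that the acetoxy oxygen would push electron density onto C5. The terminal nitrogen N3 was thought to be the electrophilic end of partner A. The forecaster concluded that N3-C5 should be the more developed of the two new bonds at the saddle point, and that O1-C7 should remain long. The ester group and the ring were expected to ease the climb somewhat, but the forecaster expected the reluctance of partner A to decide the height of the barrier. With one bond advanced, the other hardly begun and partner A only partly bent, the forecaster pictured a transition state that would be central.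

Geometry comes first in the calculation. The reacting atoms form a ring of five atoms at the saddle point, which is identified by a single imaginary frequency of 467i cm-1. The optimised structure has an O1-C7 distance of 2.17 Å at the transition state, against an O1-C7 distance of 1.41 Å at the product end of the path. On this contact, the blind forecast of 2.50 Å for O1-C7 at the transition state is 0.33 Å longer than the calculated value. The second new bond is found with an N3-C5 distance of 2.00 Å, and it ends with an N3-C5 distance of 1.47 Å at the product end of the path. The blind forecast of 2.10 Å for N3-C5 at the transition state is 0.10 Å longer than the calculated value and counts as a hit.

How far has each bond come electronically? A convention is needed here: bond orders are Wiberg bond orders in the IAO basis and charges are IAO charges, at B3LYP-D3(BJ)/def2-SVP. The bond order of O1-C7 at the transition state, 0.26, is smaller than that of N3-C5, 0.44. In the motion across the saddle point, N3-C5 makes up 64% of the stretching of the two forming bonds in the imaginary mode. Within partner B the analysis gives a C7-C5 bond order of 1.40 at the transition state, and within partner A an O1-N2 bond order of 1.38 and an N3-N2 bond order of 2.09. As for electron flow between the molecules, partner A has taken up 0.20 e of charge at the transition state. Measured against the product, O1-C7 has covered 27% of the way to its product bond order at the transition state, while N3-C5 has covered 45% of the way to its product bond order. On average the two forming bonds stand at 36% of their change in bond order. Concerning the place of the saddle point along the path, the blind forecast that the transition state would be central does not hold: this is an early transition state.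

The energies remain, and their convention is stated once: barriers are counted from the complex of the two partners; unless something else is named they are given in electronic energy, in the gas phase, at ωB97M-V/def2-TZVP//B3LYP-D3(BJ)/def2-SVP. The cost of deforming each molecule into its saddle-point shape is divided as follows: the electronic distortion energy of partner B at B3LYP-D3(BJ)/def2-SVP in the gas phase, 9.6 kcal/mol, is smaller than that of partner A, 34.4 kcal/mol. Set against this cost is an electronic interaction energy of -23.5 kcal/mol between the two distorted partners at the transition state at B3LYP-D3(BJ)/def2-SVP in the gas phase. The resulting height is a barrier of 20.4 kcal/mol in electronic energy above the separated molecules at B3LYP-D3(BJ)/def2-SVP in the gas phase. The ring closure itself carries a -16.4 kcal/mol reaction energy in electronic energy between the minima at the two ends of the path at ωB97M-V/def2-TZVP//B3LYP-D3(BJ)/def2-SVP in the gas phase. From the complex, the climb comes out as a barrier of 30.2 kcal/mol in electronic energy above the complex of the two partners at ωB97M-V/def2-TZVP//B3LYP-D3(BJ)/def2-SVP in the gas phase. For this quantity, the blind forecast of 25.0 kcal/mol for the barrier in electronic energy above the complex of the two partners at ωB97M-V/def2-TZVP//B3LYP-D3(BJ)/def2-SVP in the gas phase lies 5.2 kcal/mol under the calculated value.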